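In the reactant `CS(=O)(=O)[C-:6]([N+:5](C)=[CH2:8])[C:2](CC#N)=[O:9]`, C6 carries a formal negative charge and three substituents: a methylsulfonyl group, the nitrogen N5 and the carbonyl carbon C2. N5 carries a formal positive charge and a methyl group, and it is double-bonded to the methylene carbon C8. C2 bears a cyanomethyl group and is double-bonded to O9. The chain O9, C2, C6, N5, C8 has a terminal atom at each end: C8 has no other heavy-atom neighbour, and neither has O9.

The product is `CS(=O)(=O)[C:6]1=[C:2](CC#N)[O:9][CH2:8][N:5]1C`. It holds a five-membered ring. The step drawn here, read from left to right, is a ring closure of an acyl azomethine ylide to a 4-oxazoline.

Which bonds change in the drawing? C8-O9 forms. N5-C8 drops to a single bond, C2-O9 drops to a single bond, and C6-C2 rises to a double bond. No bond breaks outright, the methylsulfonyl and cyanomethyl groups stay in place, and the formal charges on C6 and N5 are gone in the product. What remains open is how long the new bond is at the transition state, how far each bond has moved by then, how high the climb is, and where the step ends.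

Start with the new bond. The optimised saddle point has C8-O9 at 1.99 Å at the transition state, and the path closes with C8-O9 at 1.45 Å at the product end of the path.

How far have the bonds moved at that point? Charges are IAO charges and bond orders are Wiberg bond orders in the IAO basis, at B3LYP-D3(BJ)/def2-SVP. The saddle point has C8-O9 with a bond order of 0.40 at the transition state. C8-O9 stands at 38% of its change in bond order. The remaining bonds of the chain appear as C6-C2 with a bond order of 1.43, N5-C8 with a bond order of 1.43 and C2-O9 with a bond order of 1.43. This is an early transition state.

Do the bond changes come apart into separate stages? Along the path the bonds change in one stage.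

What happens to the charge on the two atoms that close the ring? O9 and C8 start with -0.48 e on O9 at the reactant end of the path and -0.08 e on C8. Then come -0.43 e on O9 at the transition state and 0.00 e on C8.

How high is the climb? Unless the sentence names something else, read every energy as electronic energy with zero-point energy at ωB97M-V/def2-TZVP on geometries from B3LYP-D3(BJ)/def2-SVP in the gas phase and every barrier as measured from the reactant at its lowest located minimum. The calculation gives a 2.6 kcal/mol barrier at ωB97M-V/def2-TZVP//B3LYP-D3(BJ)/def2-SVP in the gas phase, in electronic energy with zero-point energy, above the reactant at its lowest located minimum.

Where does the step end? The closed ring lies at a -12.2 kcal/mol reaction energy at ωB97M-V/def2-TZVP//B3LYP-D3(BJ)/def2-SVP in the gas phase, in electronic energy with zero-point energy, between the reactant and the product, each at its lowest located minimum.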